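The forecaster thought first of a ring: on seeing `Fc1ccc([C:7]([CH2:2][O:1][CH:3]=[CH2:6])=[CH2:8])cc1` next to `Fc1ccc([C:7](=[CH2:2])[CH2:8][CH2:6][CH:3]=[O:1])cc1`, it pictured the atoms O1, C2, C7, C8, C6 and C3 lined up in a closed loop. The forecaster reasoned that nothing in the step creates or removes a formal charge, so a single smooth climb should do the job.

What the drawings themselves show is plain enough. O1-C2 breaks and C6-C8 forms. C3-O1 rises to a double bond, which makes the aldehyde, and C2-C7 rises to a double bond, which makes the new alkene. C6-C3 drops to a single bond, and C7-C8 drops to a single bond. The fluorophenyl ring sits on C7, the middle carbon of the three-carbon piece C2, C7, C8, and it stays there in the product.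

On the height of the barrier the forecaster reasoned from the substituents. It thought that the aryl ring would stay conjugated with the three-carbon piece all the way through, so the ring should take a small amount off the usual cost of this kind of rearrangement. The fluorine was thought to be too remote to matter beyond a slight pull. The forecaster judged that the unsubstituted vinyl ether end would add nothing special at C3 or C6.

On the geometry the forecaster expected the carbon-oxygen bond to be stretched past an ordinary single bond at the top of the climb. It expected the new carbon-carbon contact to be still long there. A balanced arrangement of that kind should count as a central transition state, the forecaster concluded.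

Now to the calculation, starting with the geometry. The reacting atoms form a ring of six atoms at the saddle point, in the chair shape. For the breaking bond, the optimised path starts with O1-C2 measuring 1.43 Å at the reactant end of the path and reaches O1-C2 measuring 1.90 Å at the transition state. On this stretch, the forecast of 1.95 Å for O1-C2 was 0.05 Å too long, which counts as a hit. The new bond is found with C6-C8 measuring 2.32 Å, on its way to C6-C8 measuring 1.54 Å at the product end of the path. The blind forecast of 2.25 Å for C6-C8 at the transition state was 0.07 Å too short, which counts as a hit.

The next question is how far the bonding has moved at that point. A word on terms: by bond order is meant the Wiberg bond order in the IAO basis, by charge the IAO charge, at B3LYP-D3(BJ)/def2-SVP. The saddle point has a bond order of 0.46 for O1-C2 at the transition state and a bond order of 0.32 for C6-C8. Put as progress, O1-C2 has made 51% of its change in bond order, and C6-C8 has made 33% of its change in bond order. The four bonds that only shift their order carry a bond order of 1.37 for C3-O1, a bond order of 1.34 for C2-C7 and a bond order of 1.53 for C6-C3, and the fourth shows a bond order of 1.49 for C7-C8. Across the pair that forms and breaks, the two forming and breaking bonds have made 42% of their change in bond order on average. As to where the saddle point lies on the path, the blind forecast that the transition state would be central holds: the saddle point is central.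

That leaves the energies, and their convention comes with them: the level is PBE0-D3(BJ)/def2-SVP//B3LYP-D3(BJ)/def2-SVP in the gas phase and the energies are given in electronic energy, unless something else is named; a barrier is counted from the reactant at its lowest located minimum. The step as a whole comes with a -19.4 kcal/mol reaction energy in electronic energy between the separate, relaxed molecules of the two sides at PBE0-D3(BJ)/def2-SVP//B3LYP-D3(BJ)/def2-SVP in the gas phase. To get over the chair, the molecule faces a 28.4 kcal/mol barrier in electronic energy above the reactant at its lowest located minimum at PBE0-D3(BJ)/def2-SVP//B3LYP-D3(BJ)/def2-SVP in the gas phase. Regarding that height, the blind forecast of 26.5 kcal/mol for the barrier in electronic energy above the reactant at its lowest located minimum at PBE0-D3(BJ)/def2-SVP//B3LYP-D3(BJ)/def2-SVP in the gas phase was 1.9 kcal/mol too low, which counts as a hit.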